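`C=[C:8]([C:1](=O)O)[C:7](CN)=[CH2:5]`

A: Start with what sits where. C8 carries the carboxyl group through its carbon C1, and it also carries a terminal methylene. C8 is joined to C7, which carries an aminomethyl group and the methylene end C5. The reaction as drawn is `C=[C:8]([C:1](=O)O)[C:7](CN)=[CH2:5]>>C=[C:8]=[C:7](CN)[CH2:5][C:1](=O)O`.

B: So the carboxyl carbon changes its partner?

A: Yes. The C1-C8 bond breaks and the C1-C5 bond forms. C8-C7 rises to a double bond, while C7-C5 drops to a single bond. C5 ends up as a saturated methylene bearing the acid, and C8 stands between two double bonds. The reacting atoms form a ring of four atoms at the transition state.

B: What would one expect from the structures alone?

A: The forecaster reasoned that C1 would shift in one stage, through a single transition state with C1 loosely attached to both C5 and C8. It expected the step to be clearly uphill, because the carbonyl would lose its conjugation with the diene and cumulated double bonds would appear. It reasoned that so uphill a step should have a late transition state. It expected C1-C8 to change before C1-C5. The forecaster argued that the barrier should be high for a thermal shift of a carbon group.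

B: How are the quantities counted here?

A: In what follows, barriers are counted from the minimum at the reactant end of the path; unless something else is named they are given in electronic energy, in the gas phase, at B3LYP-D3(BJ)/def2-SVP. Also, the charges are IAO charges and the bond orders are of Wiberg's kind, in the IAO basis.

B: Where do C1-C5 and C1-C8 stand on the way up?

A: In the calculation, 26% into the stretch of the path in which the bonds change, the electronic energy at B3LYP-D3(BJ)/def2-SVP in the gas phase stands at 62.6 kcal/mol above the minimum at the reactant end of the path; C1-C5 is 2.22 Å long (bond order 0.13), C1-C8 is 1.62 Å long (0.86).

B: Where does the transition state lie?

A: Along the path, the transition state comes at 57% of the stretch of the path in which the bonds change. The blind forecast that the transition state would be late does not hold: the two forming and breaking bonds have made 51% of their change in bond order at the transition state, on average: by that measure (under 40% early, over 60% late) it is central; where it lies on the way, in per cent of the stretch, is another measure.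

B: How high is that saddle point?

A: The calculation gives a barrier of 93.2 kcal/mol in electronic energy above the minimum at the reactant end of the path at ωB97M-V/def2-TZVP//B3LYP-D3(BJ)/def2-SVP in the gas phase. The profile itself has a barrier of 93.5 kcal/mol in electronic energy above the minimum at the reactant end of the path at B3LYP-D3(BJ)/def2-SVP in the gas phase. The blind forecast of 44.0 kcal/mol for the barrier in electronic energy above the minimum at the reactant end of the path at B3LYP-D3(BJ)/def2-SVP in the gas phase lies 49.5 kcal/mol under the calculated value.

B: Do C1-C8 and C1-C5 change one after the other, or together?

A: The blind forecast that C1-C8 would change before C1-C5 along the path does not hold: along the path C1-C8 and C1-C5 change together. For the two bonds in turn, C1-C8 reaches half of its change at 56% of the stretch of the path in which the bonds change, and C1-C5 reaches half of its change at 57% of that stretch. As for the shape of the path, the blind forecast that the path would run in one stage holds: along the path the bonds change in one stage.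

B: And where are C1-C5 and C1-C8 beyond the saddle point?

A: Then 97% into the stretch of the path in which the bonds change, the electronic energy at B3LYP-D3(BJ)/def2-SVP in the gas phase stands at 45.5 kcal/mol above the minimum at the reactant end of the path; C1-C5 is 1.59 Å long (bond order 0.91), C1-C8 is 2.30 Å long (0.08). At 97% of that stretch the path is not yet at its end: the energy there lies 35.1 kcal/mol above the minimum at the product end of the path. The step has a 10.4 kcal/mol reaction energy in electronic energy between the minima at the two ends of the path at B3LYP-D3(BJ)/def2-SVP in the gas phase.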